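`C/[N+:8]([CH2-:3])=[CH:6]/c1ccc(F)cc1.FC(F)[C:1]#[CH:4]`

Student: When the difluoromethyl alkyne joins this nitrogen compound, can we say which way round it goes?

Tutor: Which alkyne carbon ends up bonded to C6? Let us begin with the two molecules, `C/[N+:8]([CH2-:3])=[CH:6]/c1ccc(F)cc1` and `FC(F)[C:1]#[CH:4]`. In the nitrogen compound, N8 has a positive formal charge, C3 is a methylene end with a negative formal charge, and C6 bears the fluorophenyl ring and a double bond to N8. In the alkyne, C1 bears the difluoromethyl group and C4 bears a hydrogen. Each of C3 and C6 has to find a partner among C1 and C4, and a five-membered ring closes with N8 in it.

There are two ways to pair these atoms, and each path takes its name from what C6, the substituted carbon of the nitrogen compound, meets. The path named substituted carbon at unsubstituted carbon is `C/[N+:8]([CH2-:3])=[CH:6]/c1ccc(F)cc1.FC(F)[C:1]#[CH:4]>>C[N:8]1[CH2:3][C:1](C(F)F)=[CH:4][C@@H:6]1c1ccc(F)cc1`: C6-C4 forms and C3-C1 forms. The path named substituted carbon at substituted carbon is `C/[N+:8]([CH2-:3])=[CH:6]/c1ccc(F)cc1.FC(F)[C:1]#[CH:4]>>C[N:8]1[CH2:3][CH:4]=[C:1](C(F)F)[C@H:6]1c1ccc(F)cc1`: C6-C1 forms and C3-C4 forms. On both paths, C6-N8 drops to a single bond, and the triple bond between C1 and C4 becomes a double bond.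

One convention for what comes next: by bond order is meant the Wiberg bond order in the IAO basis, at B3LYP-D3(BJ)/def2-SVP. Now we have three questions. How far have the new bonds come at each transition state? How high is each barrier, and how far apart do the two barriers lie? And where do the two transition states differ?

Take the pairing with C6-C4 and C3-C1. The saddle point on that path has C6-C4 at 2.50 Å and C3-C1 at 2.47 Å at the transition state of the substituted carbon at unsubstituted carbon path. At the transition state of the substituted carbon at unsubstituted carbon path, C3-C1 and C6-C4 are about equally far along. The two forming bonds have made 18% of their change in bond order on average at the transition state of the substituted carbon at unsubstituted carbon path.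

Now the other pairing, with C6-C1 and C3-C4. In its optimised structure, C6-C1 at the transition state of the substituted carbon at substituted carbon path, 2.61 Å, is longer than C3-C4, 2.44 Å. The two forming bonds have made 16% of their change in bond order on average at the transition state of the substituted carbon at substituted carbon path.

With both structures in front of us, the next question is their height. Unless something else is named, an energy here is an electronic energy at ωB97M-V/def2-TZVP on geometries from B3LYP-D3(BJ)/def2-SVP in the gas phase and a barrier is counted from the separated molecules. In the calculation, the barrier in electronic energy above the separated molecules at ωB97M-V/def2-TZVP//B3LYP-D3(BJ)/def2-SVP in the gas phase on the substituted carbon at substituted carbon path, -3.5 kcal/mol, and that on the substituted carbon at unsubstituted carbon path, -2.9 kcal/mol, are about the same. Put as one spacing, the barrier in electronic energy above the separated molecules at ωB97M-V/def2-TZVP//B3LYP-D3(BJ)/def2-SVP in the gas phase of the substituted carbon at unsubstituted carbon path and that of the substituted carbon at substituted carbon path lie 0.6 kcal/mol apart, which counts as about the same. On the question you asked, the substituted carbon at substituted carbon path and the substituted carbon at unsubstituted carbon path lie too close to name a winner.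

Where, then, do the two transition states part ways? Take the evenness of the two forming bonds: the synchronicity at the transition state of the substituted carbon at unsubstituted carbon path, 0.99, is larger than that at the transition state of the substituted carbon at substituted carbon path, 0.82. Turn next to their progress: the mean share of their change in bond order that the two forming bonds have made at the transition state of the substituted carbon at substituted carbon path, 16%, and that at the transition state of the substituted carbon at unsubstituted carbon path, 18%, are about the same. As for the position of each saddle point along its path, the transition state is early in both paths. What of the products? Here, the reaction energy in electronic energy between the separate, relaxed molecules of the two sides at ωB97M-V/def2-TZVP//B3LYP-D3(BJ)/def2-SVP in the gas phase on the substituted carbon at substituted carbon path, -92.8 kcal/mol, and that on the substituted carbon at unsubstituted carbon path, -92.0 kcal/mol, are about the same. For comparison with the barriers above, the barrier in electronic energy above the separated molecules at B3LYP-D3(BJ)/def2-SVP in the gas phase on the substituted carbon at unsubstituted carbon path, -4.9 kcal/mol, is higher than that on the substituted carbon at substituted carbon path, -6.4 kcal/mol.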